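What the forecaster could see: the structures, the bonds that change, the level, the medium and what was asked. What it could not see: any number from the calculation.

The step as drawn, left to right: `C1[NH+:2](CCC1)[C@](/C(O)=C/c1ccc(cn1)Cc1ccc(cc1)F)(OC)[O-:6].c1cc[c:10](=[O:1])[nH:9]c1>>n1c(/C=C(\O)[C@]([N:2]2CCCC2)([OH:6])OC)ccc(c1)Cc1ccc(cc1)F.[n:9]1[c:10](cccc1)[OH:1]`. The drawing shows a proton relay by way of 2-pyridone which converts a zwitterionic tetrahedral adduct into the neutral one.

Reading the drawing: in the substrate O6 carries a formal negative charge and N2 a formal positive one, the two sit on the same carbon, and H2 sits on N2. In the pyridone H9 sits on N9, and O1 is double-bonded to C10. O6-H9 and H2-O1 form, while N2-H2 and N9-H9 break.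

Now the forecast. The forecaster reasoned that charge separation across atoms on the same carbon should be very costly in the gas phase. Neutralising it should release much energy, more than enough to pay for the hydroxypyridine tautomer, which the forecaster mistook for the less favoured one; in the gas phase it is slightly more stable than the pyridone. The forecaster thought the bare alkoxide would be an extremely strong base. It reasoned that N9-H9 should stretch readily, with little intrinsic resistance. The forecaster reasoned that zero-point loss in the stretching modes of the transferring protons should lower the barrier further, and that the free-energy correction should change little.

The forecaster expected the two proton transfers to be asynchronous. It reasoned that H9 should move first because the alkoxide would be the strongest driving force. The forecaster reasoned that loss of that proton should give the ring anionic character and make O1 much more basic. O1 should then pull H2 off N2. At the transition state H9 should be nearer N9 than O6, and H2 should be mainly on N2.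

Now the calculation. Behind the coordinates and energies stands OrbMol v2, a neural network potential. The measure is gas-phase free energy (Grimme's treatment of low modes, 298 K, 1 atm), from the minimum on the reactant side; at the reactant end the molecules form one complex.

For this step the computation shows a 1.8 kcal/mol barrier. The blind forecast of 3.0 kcal/mol for the barrier ended up 1.2 kcal/mol too high. Only one starting arrangement and conformer of the partners was followed.

On to the geometry. Around O6 the optimised structure has O6-H9 of length 1.15 Å at the transition state, and the product has O6-H9 at 0.99 Å at the product end of the path. Around N2 the reactant has N2-H2 of length 1.04 Å at the reactant end of the path, and the saddle point has N2-H2 at 1.11 Å at the saddle point.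

GFN2-xTB gave the Wiberg bond orders. For the bonds to O6 and N2 the calculation yields an O6-H9 bond order of 0.51 at the transition state and an N2-H2 bond order of 0.67. For the atoms of the pyridone it has an H2-O1 bond order of 0.22, an N9-H9 bond order of 0.36 and an O1-C10 bond order of 1.38.

Now O1 and H2. The product has an H2-O1 separation of 1.01 Å at the path's end, and the saddle point has H2-O1 measuring 1.45 Å at the saddle point. The guess of 1.45 Å for H2-O1 was right to the printed digit.

Then N9 and H9. The reactant has N9-H9 at 1.05 Å at the reactant end of the path, and the saddle point has N9-H9 of length 1.35 Å in the transition state. The guess of 1.25 Å for N9-H9 ended up 0.10 Å too short. The guess that H9 would be nearer N9 than O6 at the transition state did not hold. The potential imitates ωB97M-V in def2-TZVPD. To agree with DFT on like steps, the energy of the saddle point was lowered by three tenths of a kcal/mol. The drawing leaves out a hydrogen bond from a hydroxyl hydrogen of the substrate to O6, present at the start and at the transition state.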